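`CC(C)C[C@H:8]1[CH:7]=[CH:9][CH:5]=[CH:6]1`

Let me take stock of the bonds. H8-C6 forms. H8-C8 breaks. That is the whole list of bonds made and broken, and one hydrogen sits in both entries.

I start from `CC(C)C[C@H:8]1[CH:7]=[CH:9][CH:5]=[CH:6]1`. It is a five-membered carbon ring. C8 carries the isobutyl chain and H8, and it has four single bonds as drawn. Its ring neighbours are C7 on one side and C6 on the other. The double bonds are drawn between C7 and C9 and between C5 and C6. The product is `CC(C)C[C:8]1=[CH:7][CH:9]=[CH:5][CH2:6]1`. There the former H8 stands on C6, the ring atom next to C8. I read the reaction as `CC(C)C[C@H:8]1[CH:7]=[CH:9][CH:5]=[CH:6]1>>CC(C)C[C:8]1=[CH:7][CH:9]=[CH:5][CH2:6]1`.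

The ring bonds have to be redrawn as well. C8-C7 rises to a double bond. C7-C9 drops to a single bond. C9-C5 rises to a double bond. C5-C6 drops to a single bond. I note that and keep my eye on the hydrogen.

Now my questions. Where on the path does the transition state lie? How far is H8 from C8 and from C6 there? Do the two bonds to H8 change one by one or as a pair? How high is the barrier?

I need conventions to go on. For the energies, energies are given in electronic energy at B3LYP-D3(BJ)/def2-SVP in the gas phase, unless something else is named, and a barrier is counted from the minimum at the reactant end of the path. For the bonding, charges are IAO charges and bond orders are Wiberg bond orders in the IAO basis.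

I walk the path from the reactant end. I look at H8 and ask how it stands between C8 and C6 at the start of the stretch. The calculation finds that at 1% of the stretch of the path in which the bonds change the electronic energy at B3LYP-D3(BJ)/def2-SVP in the gas phase is 7.0 kcal/mol above the minimum at the reactant end of the path, with H8-C6 at 1.86 Å (bond order 0.04), H8-C8 at 1.13 Å (0.83).

Next I want the top of the path. I locate it: the transition state lies at 49% of the stretch of the path in which the bonds change. Then I look at the same two distances and the same two bond orders there. In the computed path, at 49% of the stretch of the path in which the bonds change the electronic energy at B3LYP-D3(BJ)/def2-SVP in the gas phase is 22.9 kcal/mol above the minimum at the reactant end of the path, with H8-C6 at 1.32 Å (bond order 0.44), H8-C8 at 1.32 Å (0.43).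

What of the order of the two changes? On this, at the transition state, H8-C8 and H8-C6 are about equally far along. I check the midpoints of each change as well. For the bond that breaks, H8-C8 reaches half of its change at 48% of the stretch of the path in which the bonds change. For the bond that forms, H8-C6 reaches half of its change at 51% of that stretch.

How does the path look as a whole? By the computed profile, the path runs in one stage. As for the place of the saddle point, judged by how far the bond changes have come, the transition state is central.

That leaves the height. The path's own top corresponds to a barrier of 22.9 kcal/mol in electronic energy above the minimum at the reactant end of the path at B3LYP-D3(BJ)/def2-SVP in the gas phase. On the same geometries the second level yields a barrier of 22.7 kcal/mol in electronic energy above the minimum at the reactant end of the path at ωB97M-V/def2-TZVP//B3LYP-D3(BJ)/def2-SVP in the gas phase.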